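Which bonds change in the step `COC[CH2:3][OH:5].CC/[CH:8]=[N:6]/C>>COC[CH:3]=[O:5].CC[CH2:8][NH:6]C`, and what is each molecule on its two sides?

H3-C8 and H5-N6 have to be made, and H3-C3 and O5-H5 have to be broken. As drawn, from left to right, this step is an uncatalysed transfer of two hydrogens from an alcohol to an imine.

The alcohol `COC[CH2:3][OH:5]` is an ethanol chain with a methoxy group on one carbon and the hydroxyl group on the other carbon, C3, which also carries H3 and one further hydrogen. The imine `CC/[CH:8]=[N:6]/C` has an ethyl group and one hydrogen on C8, and a methyl group on N6. H3 passes from C3 to C8, and H5 passes from O5 to N6. C3-O5 rises to a double bond, and C8-N6 drops to a single bond. On the product side, the alcohol has become the aldehyde `COC[CH:3]=[O:5]`, in which C3 bears one hydrogen, the doubly bonded O5 and the methylene group that leads to the methoxy group. The imine has become the amine `CC[CH2:8][NH:6]C`, in which C8 is a methylene carbon between the ethyl group and N6, and N6 carries the former H5 and the methyl group.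

All energies are electronic energies in the gas phase; reaction energies are differences between the separate, relaxed molecules of the two sides; only the level of the energy changes: the geometries are those of B3LYP-D3(BJ)/def2-SVP. For this step the calculation gives a reaction energy of 2.6 kcal/mol at M06-2X/def2-TZVP and of 1.3 kcal/mol at ωB97M-V/def2-TZVP; that is a shift of -1.3 kcal/mol. Within the class, over 168 counted steps, the shift has a median of -1.2 kcal/mol, eight of ten from -1.6 kcal/mol to -0.9 kcal/mol; among those counted, this step lies inside that span. For a further step of this class, its reaction energy at M06-2X/def2-TZVP less 1.2 kcal/mol stands for the one at ωB97M-V/def2-TZVP, with a margin of 0.4 kcal/mol, that span's farthest reach from its median; such a margin covers the move from one level to the other and says nothing of the error left at the second. Worked on this step, 2.6 kcal/mol less 1.2 kcal/mol makes 1.4 kcal/mol, against 1.3 kcal/mol at ωB97M-V/def2-TZVP; 0.1 kcal/mol apart, inside the margin.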